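What sits at the reacting atoms? The reaction as drawn is `c1ccc([C:5]#[N+:1][S-:2])cc1.C/[CH:7]=[CH:6]\c1ccco1>>C[C@H:7]1[S:2][N:1]=[C:5](c2ccccc2)[C@H:6]1c1ccco1`. On one partner, C5 carries a phenyl ring and is bonded to N1, and N1 carries the terminal sulfur S2. On the other partner, C6 carries a furan ring, C7 carries a methyl group, and these two carbons share a double bond.

As drawn, from left to right, this step is a 1,3-dipolar cycloaddition of a nitrile sulfide to an alkene.

The new bonds are C5-C6 and S2-C7. C6-C7 drops to a single bond. C5-N1 is drawn triple on the left and double on the right. The product contains a five-membered ring of three carbons, one nitrogen and one sulfur, with methyl and furan groups on neighbouring ring carbons.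

What can be said about the height of the climb from these drawings alone? The forecaster reasoned that a nitrile sulfide would be a reactive, short-lived dipole. It reasoned that the furan ring would make the alkene a good partner for that dipole. The forecaster expected the cis methyl group and the twist of the phenyl ring against the furan ring to add a cost. And the energy released? The forecaster thought that a weak pi bond and a high-energy dipole would be traded for two new sigma bonds. It expected a moderately weak carbon-sulfur bond and the lost furan conjugation to count against that trade. The forecaster judged the step to be strongly downhill.

Before any number can mean anything, its convention has to be known. The setting, unless another is named: electronic energy, ωB97M-V/def2-TZVP//B3LYP-D3(BJ)/def2-SVP, the gas phase, with a barrier measured from the separated molecules.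

How high, then, is the saddle point? The calculation finds a barrier of 9.3 kcal/mol above the separated molecules, in electronic energy at ωB97M-V/def2-TZVP//B3LYP-D3(BJ)/def2-SVP in the gas phase. The blind forecast of 13.0 kcal/mol for the barrier in electronic energy above the separated molecules at ωB97M-V/def2-TZVP//B3LYP-D3(BJ)/def2-SVP in the gas phase lies 3.7 kcal/mol over the calculated value.

Is that the number to quote, though? The zero-point correction is the next thing to ask about, and it brings a barrier of 10.0 kcal/mol above the separated molecules, in electronic energy with zero-point energy at ωB97M-V/def2-TZVP//B3LYP-D3(BJ)/def2-SVP in the gas phase. Enthalpy comes next, with a barrier of 9.6 kcal/mol above the separated molecules, in enthalpy at ωB97M-V/def2-TZVP//B3LYP-D3(BJ)/def2-SVP in the gas phase.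

The free energy of activation is the free-energy gap between the saddle point and the starting molecules, the quantity that enters a rate.

For this step, the computed value is a barrier of 23.0 kcal/mol above the separated molecules, in free energy (harmonic, 1 atm) at ωB97M-V/def2-TZVP//B3LYP-D3(BJ)/def2-SVP in the gas phase. The same comparison can be made at the geometry level: at B3LYP-D3(BJ)/def2-SVP in the gas phase, free energy (harmonic, 1 atm) in place of electronic energy raises the barrier, counted from the separated molecules, by 13.7 kcal/mol. What of the treatment of the low modes? That choice yields a barrier of 23.9 kcal/mol above the separated molecules, in free energy (low modes after Grimme, 1 atm) at ωB97M-V/def2-TZVP//B3LYP-D3(BJ)/def2-SVP in the gas phase. One question remains, the standard state. Here the harmonic treatment gives a barrier of 21.1 kcal/mol above the separated molecules, in free energy (harmonic, 1 M) at ωB97M-V/def2-TZVP//B3LYP-D3(BJ)/def2-SVP in the gas phase. The Grimme treatment gives a barrier of 22.0 kcal/mol above the separated molecules, in free energy (low modes after Grimme, 1 M) at ωB97M-V/def2-TZVP//B3LYP-D3(BJ)/def2-SVP in the gas phase.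

Where does the step lead? The path ends with a reaction energy of -40.7 kcal/mol between the minima at the two ends of the path, in electronic energy at ωB97M-V/def2-TZVP//B3LYP-D3(BJ)/def2-SVP in the gas phase. The geometry level gives a reaction energy of -28.8 kcal/mol between the minima at the two ends of the path, in electronic energy at B3LYP-D3(BJ)/def2-SVP in the gas phase. The calculation also yields a reaction energy of -50.0 kcal/mol between the separate, relaxed molecules of the two sides, in electronic energy at ωB97M-V/def2-TZVP//B3LYP-D3(BJ)/def2-SVP in the gas phase. The blind forecast of -40.0 kcal/mol for the reaction energy in electronic energy between the separate, relaxed molecules of the two sides at ωB97M-V/def2-TZVP//B3LYP-D3(BJ)/def2-SVP in the gas phase lies 10.0 kcal/mol over the calculated value.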